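`O=[C:8]1[CH2:2][CH:5]=[C:7]1c1ccccn1`

A: In the reactant, C8 carries the carbonyl oxygen and is bonded to the ring methylene C2 on one side and to C7 on the other. C7 carries the pyridyl group and shares the ring double bond with C5, which closes the ring by its bond to C2. The whole reaction as drawn is `O=[C:8]1[CH2:2][CH:5]=[C:7]1c1ccccn1>>O=[C:8]=[C:7](c1ccccn1)[CH:5]=[CH2:2]`.

B: Which bonds change?

A: C8-C2 breaks, C8-C7 rises to a double bond, C5-C2 rises to a double bond and C7-C5 drops to a single bond.

B: What class of step is that?

A: As drawn, from left to right, this step is an electrocyclic ring opening of a cyclobutenone to a vinylketene.

B: What would one expect for the climb, from the structures alone?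

A: The forecaster reasoned that the carbonyl in the ring and the ketene fragment being formed would ease the opening. It reasoned that conjugation of the pyridyl group on C7 would stabilise the saddle point.

B: And for the open form?

A: The forecaster expected the opening of the ring to give energy and the ketene to cost some. It reasoned that conjugation of the pyridyl group would tip the balance toward the open form. It expected a slightly exothermic step.

B: Now the calculation, please.

A: What follows is electronic energy at ωB97M-V/def2-TZVP on geometries from B3LYP-D3(BJ)/def2-SVP in the gas phase wherever nothing else is named, with each barrier counted from the reactant at its lowest located minimum. The calculation finds a 28.5 kcal/mol barrier in electronic energy above the reactant at its lowest located minimum at ωB97M-V/def2-TZVP//B3LYP-D3(BJ)/def2-SVP in the gas phase. The blind forecast of 27.0 kcal/mol for the barrier in electronic energy above the reactant at its lowest located minimum at ωB97M-V/def2-TZVP//B3LYP-D3(BJ)/def2-SVP in the gas phase came out 1.5 kcal/mol too low, which counts as a hit.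

B: From where else can the count start?

A: A second count gives a 28.5 kcal/mol barrier in electronic energy above the minimum at the reactant end of the path at ωB97M-V/def2-TZVP//B3LYP-D3(BJ)/def2-SVP in the gas phase.

B: What do other levels give on the same structures?

A: With the saddle point and the minima on both sides kept as optimised at B3LYP-D3(BJ)/def2-SVP, the barrier in electronic energy above the reactant at its lowest located minimum in the gas phase comes to 25.8 kcal/mol at B3LYP-D3(BJ)/def2-SVP, 24.1 kcal/mol at B3LYP-D3(BJ)/def2-TZVP, 28.5 kcal/mol at PBE0-D3(BJ)/def2-SVP, 29.6 kcal/mol at ωB97X-D/6-311+G(d,p) and 28.5 kcal/mol at ωB97M-V/def2-TZVP.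

B: And the shifts against the level of the geometry?

A: There are three. In electronic energy in the gas phase, the change from B3LYP-D3(BJ)/def2-SVP to B3LYP-D3(BJ)/def2-TZVP//B3LYP-D3(BJ)/def2-SVP lowers the barrier, counted from the reactant at its lowest located minimum, by 1.7 kcal/mol. Next, in electronic energy in the gas phase, the change from B3LYP-D3(BJ)/def2-SVP to PBE0-D3(BJ)/def2-SVP//B3LYP-D3(BJ)/def2-SVP raises the barrier, counted from the reactant at its lowest located minimum, by 2.7 kcal/mol. Then, in electronic energy in the gas phase, the change from B3LYP-D3(BJ)/def2-SVP to ωB97X-D/6-311+G(d,p)//B3LYP-D3(BJ)/def2-SVP raises the barrier, counted from the reactant at its lowest located minimum, by 3.8 kcal/mol.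

B: What about a surrounding medium?

A: Four continuum calculations speak to that. Going from the gas phase to a conductor-like polarizable continuum model of toluene at B3LYP-D3(BJ)/def2-SVP, in electronic energy, moves the barrier, counted from the reactant at its lowest located minimum, by 0.6 kcal/mol, which counts as about the same. Next, going from the gas phase to the SMD (solvation model based on density) continuum model of toluene at B3LYP-D3(BJ)/def2-SVP, in electronic energy, raises the barrier, counted from the reactant at its lowest located minimum, by 1.5 kcal/mol. Then, going from the gas phase to a conductor-like polarizable continuum model of acetonitrile at B3LYP-D3(BJ)/def2-SVP, in electronic energy, raises the barrier, counted from the reactant at its lowest located minimum, by 1.1 kcal/mol. Finally, going from the gas phase to the SMD (solvation model based on density) continuum model of acetonitrile at B3LYP-D3(BJ)/def2-SVP, in electronic energy, raises the barrier, counted from the reactant at its lowest located minimum, by 1.8 kcal/mol.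

B: Where does the step lead?

A: The path has a reaction energy in electronic energy between the minima at the two ends of the path at ωB97M-V/def2-TZVP//B3LYP-D3(BJ)/def2-SVP in the gas phase that comes to 1.7 kcal/mol. The two sides have a reaction energy in electronic energy between the separate, relaxed molecules of the two sides at ωB97M-V/def2-TZVP//B3LYP-D3(BJ)/def2-SVP in the gas phase that comes to 1.7 kcal/mol. The opening also has a reaction energy in electronic energy between the minima at the two ends of the path at B3LYP-D3(BJ)/def2-SVP in the gas phase that comes to -0.6 kcal/mol. The blind forecast of -3.0 kcal/mol for the reaction energy in electronic energy between the separate, relaxed molecules of the two sides at ωB97M-V/def2-TZVP//B3LYP-D3(BJ)/def2-SVP in the gas phase came out 4.7 kcal/mol too low.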